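I start with what is drawn. The first molecule is `CC[C:5](C)=[N+:6]=[N-:1]`. C5 carries an ethyl group and a methyl group and is double-bonded to N6. N6 bears the formal positive charge, and the terminal N1 bears the negative one. The second molecule is `C[CH:3]=[CH2:9]`. C3 carries a methyl group and one hydrogen. C9 is a plain methylene end.

Now the product, `CC[C@:5]1(C)[N:6]=[N:1][CH2:9][C@H:3]1C`. I trace the ring atom by atom: C5, N6, N1, C9, C3, and back to C5. Two bonds are new. C5-C3 forms. N1-C9 forms. C5-N6 drops to a single bond, and C3-C9 drops to a single bond as well. The formal charges are gone in the product. C5 keeps its ethyl and methyl groups and now has four different neighbours. C3 keeps its methyl group next to it. At the saddle point the reacting atoms form a ring of five atoms.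

That settles the step. Now I need an energy, and a convention for it: the level is B3LYP-D3(BJ)/def2-SVP in the gas phase and the energies are given in electronic energy, unless something else is named; a barrier is counted from the separated molecules. The saddle point and the minima on both sides were optimised at that level. Every other level is a single point on those geometries.

What is open? How high is the barrier at the geometry's own level? What does going to each of the other three levels do to it, and by how much?

I take the shifts before the barriers themselves. I begin with the level that carries a name of its own kind: set against B3LYP-D3(BJ)/def2-SVP, ωB97M-V/def2-TZVP//B3LYP-D3(BJ)/def2-SVP raises the barrier, counted from the separated molecules, by 3.3 kcal/mol, both in electronic energy in the gas phase. Next come the two levels that share a name in front and differ in basis set. For the one, set against B3LYP-D3(BJ)/def2-SVP, ωB97X-D/6-311+G(d,p)//B3LYP-D3(BJ)/def2-SVP raises the barrier, counted from the separated molecules, by 2.8 kcal/mol, both in electronic energy in the gas phase. For the other, set against B3LYP-D3(BJ)/def2-SVP, ωB97X-D/def2-TZVP//B3LYP-D3(BJ)/def2-SVP raises the barrier, counted from the separated molecules, by 4.9 kcal/mol, both in electronic energy in the gas phase.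

I keep the same order of levels for the barriers: the barrier in electronic energy above the separated molecules in the gas phase, always with the saddle point and the minima on both sides as optimised at B3LYP-D3(BJ)/def2-SVP, comes to 11.2 kcal/mol at B3LYP-D3(BJ)/def2-SVP, 14.5 kcal/mol at ωB97M-V/def2-TZVP, 14.0 kcal/mol at ωB97X-D/6-311+G(d,p) and 16.1 kcal/mol at ωB97X-D/def2-TZVP.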